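A: Start from the drawn reactant, `CC=[C:5]=[C:6]=[CH:7][CH2:4][CH3:3]`. C5, C6 and C7 belong to a run of cumulated double bonds. C7 carries one hydrogen and the ethyl group made of C4 and C3. H3 is one of the hydrogens on the terminal carbon C3. On the other side of C5 sits a carbon that bears a methyl group.

B: And the products?

A: Ethene, `[CH2:3]=[CH2:4]`, and the enyne `C/C=[CH:5]\[C:6]#[CH:7]`. Reading one side against the other, C5-H3 forms, while C3-H3 breaks and C4-C7 breaks.

B: That leaves three bonds in between.

A: C4-C3 rises to a double bond, which is the ethene. C7-C6 is drawn double in the reactant and triple in the enyne. C6-C5 drops to a single bond.

B: Count the atoms for me.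

A: H3, C3, C4, C7, C6, C5. At the saddle point the reacting atoms form a ring of six atoms.

B: Where do the geometries come from?

A: The saddle point and the minima on both sides were optimised at B3LYP-D3(BJ)/def2-SVP. The other two levels are single points on those structures.

B: Then my questions are these. How high is the barrier at the geometry's own level? What do the other two levels give for it, and for the reaction energy? Fix the convention before any energy.

A: Here it is: unless something else is named, an energy here is an electronic energy at B3LYP-D3(BJ)/def2-SVP in the gas phase, and a barrier is counted from the minimum at the reactant end of the path. For the barriers, the barrier in electronic energy above the minimum at the reactant end of the path in the gas phase, always with the saddle point and the minima on both sides as optimised at B3LYP-D3(BJ)/def2-SVP, comes to 55.6 kcal/mol at B3LYP-D3(BJ)/def2-SVP, 57.3 kcal/mol at B3LYP/def2-SVP and 58.4 kcal/mol at ωB97M-V/def2-TZVP.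

B: Now the energy between the two ends of the path.

A: At the geometry's own level the calculation finds a 25.1 kcal/mol reaction energy in electronic energy between the minima at the two ends of the path at B3LYP-D3(BJ)/def2-SVP in the gas phase. The second level yields a 24.3 kcal/mol reaction energy in electronic energy between the minima at the two ends of the path at B3LYP/def2-SVP//B3LYP-D3(BJ)/def2-SVP in the gas phase. The third level comes to a 19.4 kcal/mol reaction energy in electronic energy between the minima at the two ends of the path at ωB97M-V/def2-TZVP//B3LYP-D3(BJ)/def2-SVP in the gas phase.

B: And the shifts in the barrier, in that order of levels?

A: For the second level, set against B3LYP-D3(BJ)/def2-SVP, B3LYP/def2-SVP//B3LYP-D3(BJ)/def2-SVP raises the barrier, counted from the minimum at the reactant end of the path, by 1.7 kcal/mol, both in electronic energy in the gas phase. For the third, set against B3LYP-D3(BJ)/def2-SVP, ωB97M-V/def2-TZVP//B3LYP-D3(BJ)/def2-SVP raises the barrier, counted from the minimum at the reactant end of the path, by 2.8 kcal/mol, both in electronic energy in the gas phase.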